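`CC(C)(C)OC(=O)[N:4]1[CH2:1][CH2:6][CH:5]([O:2][C@H]2CC[C@H](Oc3ccc(C#N)cc3)CC2)[CH2:7][CH2:3]1`

We begin with a piperidine ring, a cyclohexane ring and a benzene ring, strung in a line through ether oxygens: O2 joins C5 of the piperidine to the cyclohexane, and at the carbon across that ring another oxygen leads on to the benzene ring, which carries a nitrile opposite that oxygen. On the board we draw the whole molecule: `CC(C)(C)OC(=O)[N:4]1[CH2:1][CH2:6][CH:5]([O:2][C@H]2CC[C@H](Oc3ccc(C#N)cc3)CC2)[CH2:7][CH2:3]1`

No bond forms or breaks: this is a piperidine ring leaving its chair. All the motion lives in the ring path C3-C7-C5-C6-C1-N4. N4 carries a tert-butoxycarbonyl group, which makes it a carbamate nitrogen, and C1 and C3 flank it. C6 and C7 flank C5, which carries O2 and everything beyond it. The source is the neural network potential OrbMol v2.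

The drawing leaves us some questions. Does O2 start axial or equatorial? What shapes does the ring pass between? How deep does the ring pucker along the way? Does N4 stay flat or turn pyramidal? What does the step cost?

O2 on C5 is axial in the starting chair. The ring starts as a chair and ends as a twist-boat. The ring's puckering amplitude is 0.56 Å in the chair, 0.60 Å at the saddle point and 0.77 Å in the twist-boat. The angle sum at N4 reads 360° at the saddle point, against about 360° in the chair and about 355° in the twist-boat.

Barriers start at the starting form and are given as gas-phase electronic energy. The ring crosses a 6.7 kcal/mol barrier on its way out of the chair. Only one starting conformer was followed. The step ends 2.2 kcal/mol above its start, and the ring then faces a barrier of 4.5 kcal/mol for the way back. The step stops short of the other chair, which was not computed. Our moving atoms remain those of the piperidine ring, with the cyclohexane and benzene rings hanging from O2. The potential learned from ωB97M-V/def2-TZVPD.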